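What really separates the exo path from the endo path when this dipole adds to this imine, if both end in the same ring?

Let us begin with what the two paths share. They start from the same two molecules, the dipole `[CH2:7]=[NH+:2][CH2-:4]` and the imine `COC[N:9]=[CH2:3]`, and they end in the same product, `COC[N:9]1[CH2:4][NH:2][CH2:7][CH2:3]1`. Drawn as one reaction, with the atoms labelled, the change is `[CH2:7]=[NH+:2][CH2-:4].COC[N:9]=[CH2:3]>>COC[N:9]1[CH2:4][NH:2][CH2:7][CH2:3]1`. Look at the dipole: N2 stands in the middle, joined to C7 on one side and to C4 on the other. In the imine, N9 carries the methoxymethyl group and is double-bonded to C3. Now walk the atoms round the product ring: N9, C4, N2, C7, C3, and back to N9. That is a ring of five atoms, and it tells you which bonds must form: C7-C3 and C4-N9. C7-N2 drops to a single bond, and C3-N9 drops to a single bond too.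

These bond changes are the same on both paths. The fork lies in the name. On the exo path the methoxymethyl group on N9 points away from N2, the dipole's middle atom; on the endo path it points to the side of N2. Three questions are open. How far apart are the reacting atoms at each transition state? How far have the forming bonds come? What barrier does each path have?

Take the exo path. Its transition state, where the reacting atoms form a ring of five atoms, shows 2.26 Å for C7-C3 and 2.57 Å for C4-N9 at the exo transition state. To speak of progress, one convention is needed: by bond order is meant the Wiberg bond order in the IAO basis, at B3LYP-D3(BJ)/def2-SVP. On this path, on average the two forming bonds stand at 21% of their change in bond order at the exo transition state. Now the endo path, with the same ring of five atoms: its transition state shows 2.40 Å for C7-C3 and 2.48 Å for C4-N9 at the endo transition state. Here, on average the two forming bonds stand at 24% of their change in bond order.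

Next, the barriers. Unless the sentence names something else, read every energy as electronic energy at ωB97M-V/def2-TZVP on geometries from B3LYP-D3(BJ)/def2-SVP in the gas phase and every barrier as measured from the separated molecules. For this pair of paths, going from the endo path to the exo path raises the barrier in electronic energy above the separated molecules at ωB97M-V/def2-TZVP//B3LYP-D3(BJ)/def2-SVP in the gas phase by 1.4 kcal/mol, from -3.1 kcal/mol to -1.7 kcal/mol. The endo path is favoured over the exo path, of the paths computed.

What sets the two transition states apart? Look at each new bond in turn. C7-C3 at the endo transition state, 2.40 Å, is longer than that bond at the exo transition state, 2.26 Å. Turning to the other new bond, C4-N9 at the endo transition state, 2.48 Å, is shorter than that bond at the exo transition state, 2.57 Å. How evenly do the two bonds form at each saddle point? The synchronicity at the endo transition state, 0.81, is larger than that at the exo transition state, 0.73. And the share of bond-order change made so far? The mean share of their change in bond order that the two forming bonds have made at the endo transition state, 24%, and that at the exo transition state, 21%, are about the same. Where do the saddle points stand along the paths? The transition state is early in both paths. What of the two ends of the reaction? The reaction energy in electronic energy between the separate, relaxed molecules of the two sides at ωB97M-V/def2-TZVP//B3LYP-D3(BJ)/def2-SVP in the gas phase on the endo path, -68.6 kcal/mol, and that on the exo path, -68.6 kcal/mol, are about the same.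

And the C4-N9 distance at the transition state: how does it go with the barrier in this pair? In this pair the lower barrier in electronic energy above the separated molecules at ωB97M-V/def2-TZVP//B3LYP-D3(BJ)/def2-SVP in the gas phase goes with the shorter C4-N9 distance at the transition state.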